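Notes to self, reading the drawing: `O=C(C(F)(F)F)[C:4]1=[C:3](Cl)[C@@H:7]2CC[C@H:8]1[C:5]2=[O:6]>>[O+:6]#[C-:5].O=C(C(F)(F)F)[C:4]1=[CH:8]CC[CH:7]=[C:3]1Cl`. In the reactant, C3 carries a chlorine atom and C4 carries a trifluoroacetyl group, the two joined by a carbon-carbon double bond, while C5 is a ketone carbon with O6 double-bonded to it. As drawn, from left to right, this step is a cheletropic loss of carbon monoxide from a cyclic ketone to a diene.

The skeleton is bridged. The six-membered ring runs C3, C4, C8, two methylene groups, C7. The ketone carbon C5 spans that ring as a one-atom bridge, bonded to C7 and C8, and each of those two bridgehead carbons bears one hydrogen. C5 has no substituent beyond its oxygen and those two ring bonds. The neighbour of C7 is the chlorine-bearing C3; the neighbour of C8 is the acyl-bearing C4. The two sides of the bridge differ as drawn. C7 and C8 are both drawn as stereocentres.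

Two bonds break, C7-C5 and C8-C5, and that frees C5 and O6 as carbon monoxide, `[C-:5]#[O+:6]`. C5-O6, drawn double in the ketone, is drawn triple there, with a formal negative charge on C5 and a formal positive charge on O6. In the ring, C7-C3 rises to a double bond, C4-C8 rises to a double bond, and C3-C4 drops to a single bond. The diene `O=C([C:4]1=[CH:8]CC[CH:7]=[C:3]1Cl)C(F)(F)F` keeps the six-membered ring, now with two double bonds linked through C3-C4, the chlorine still on C3, the trifluoroacetyl group still on C4, and one hydrogen each on C7 and C8, neither of them a stereocentre any more.

Barriers from the reactant at its lowest located minimum, in electronic energy, in the gas phase, on geometries optimised at B3LYP-D3(BJ)/def2-SVP. At M06-2X/def2-TZVP this step's barrier is 35.1 kcal/mol, at ωB97M-V/def2-TZVP 38.0 kcal/mol: a move by +2.9 kcal/mol. Among the 378 steps of its class computed alike the median move is +2.4 kcal/mol; between +2.0 kcal/mol and +2.7 kcal/mol lie eight of ten: this step lies over the upper end of that span. What to allow for on a next step of this class computed alike: 0.4 kcal/mol around the barrier at M06-2X/def2-TZVP with the class's median added, as in eight of ten or more of these steps. Held against this step: the sum, 37.5 kcal/mol, lies 0.5 kcal/mol from the barrier at ωB97M-V/def2-TZVP, 38.0 kcal/mol: outside the allowance.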